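`C[C:4](=[O:7])[CH:9]=[C:8]=[O:2].C[C:3](c1cc(F)cc(F)c1)=[O:6]>>C[C:4]1=[CH:9][C:8](=[O:2])[O:6][C@@:3](C)(c2cc(F)cc(F)c2)[O:7]1`

`C[C:4](=[O:7])[CH:9]=[C:8]=[O:2].C[C:3](c1c(F)c(F)c(F)c(F)c1F)=[O:6]>>C[C:4]1=[CH:9][C:8](=[O:2])[O:6][C@@:3](C)(c2c(F)c(F)c(F)c(F)c2F)[O:7]1`

The two reactions shown share their class: either one, taken from left to right as drawn, is a [4+2] cycloaddition of an alpha-oxoketene with a carbonyl compound to a 1,3-dioxin-4-one.

The 3,5-difluorophenyl member and the pentafluorophenyl member share one partner on the left-hand side, the alpha-oxoketene `C[C:4](=[O:7])[CH:9]=[C:8]=[O:2]`. In it, C4 carries a methyl group and a double bond to O7, C9 links C4 to C8, and C8 is the ketene carbon, double-bonded to both C9 and O2. The second partner on the left-hand side is a ketone in each member: C3 carries a methyl group and an aryl ring and has a double bond to O6.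

The right-hand side of each member is one molecule, built on a six-membered ring of C4, C9, C8, O6, C3 and O7. Two bonds form that the left-hand side lacks: O7-C3 and C8-O6. No bond is gone outright. The changes to the existing bonds are these: O7-C4 drops to a single bond, C9-C8 drops to a single bond, C3-O6 drops to a single bond, and C4-C9 rises to a double bond.

The one group that changes is the aryl ring on C3: a 3,5-difluorophenyl group in the 3,5-difluorophenyl member, a pentafluorophenyl group in the pentafluorophenyl member. On the left-hand side this group is bonded directly to C3, the ketone carbon. On the right-hand side it is bonded directly to C3, now the ring carbon between O6 and O7, so it sits on an atom whose bonds change.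

Reaction energies are ranked with their signs, the more negative being the lower, and not ranked at 1.0 kcal/mol or less apart; neither the level nor the medium changes: each number is a reaction energy at B3LYP-D3(BJ)/def2-SVP in the gas phase; reactants and products keep the structures optimised at B3LYP-D3(BJ)/def2-SVP, where their harmonic frequencies are computed as well; for both members the reaction energy is taken between the separate, relaxed molecules of the two sides, right-hand side less left-hand side; in the free energies the temperature is 298.15 K and each molecule is an ideal gas at 1 atm; both reactions join two molecules into one; the entropy lost with the free motion of two molecules enters only the free energy, with a plus sign.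

For the reaction energy in electronic energy the calculation returns -26.9 kcal/mol for the 3,5-difluorophenyl member and -29.3 kcal/mol for the pentafluorophenyl member: the pentafluorophenyl member is lower in reaction energy by 2.4 kcal/mol.

The 3,5-difluorophenyl member has a reaction energy of -7.7 kcal/mol in free energy, the pentafluorophenyl member one of -9.3 kcal/mol: the pentafluorophenyl member is lower in reaction energy by 1.6 kcal/mol.

On paper, the pentafluorophenyl member's reaction forwards and the 3,5-difluorophenyl member's backwards add up to an exchange, whose energy is the pentafluorophenyl member's reaction energy less the 3,5-difluorophenyl member's.

As the kind of energy changes, the 3,5-difluorophenyl member's reaction energy shifts by +19.2 kcal/mol, the pentafluorophenyl member's by +20.0 kcal/mol; with its sign, the difference is -2.4 kcal/mol before and -1.6 kcal/mol after the change, 0.8 kcal/mol apart.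

The count for this class covers 824 pairs built from 468 reactions: a pair's difference changes by a median of 0.4 kcal/mol, against 19.7 kcal/mol for a reaction energy alone, both as sizes; in eight pairs out of ten the change is 0.8 kcal/mol or less; ranking is possible in electronic energy for 551 pairs: in free energy the ranking comes out the same in 498, opposite in 3, too close to call in 50; this pair was itself counted.

Looking ahead to the next pair of this class, the difference in electronic energy is kept as the estimate in free energy, with 0.8 kcal/mol either way covering eight cases out of ten; in 498 of the 551 ranked pairs the lower member stays the same; the 0.4 kcal/mol of a difference compares with 19.7 kcal/mol for a reaction energy on its own: at least double; what is measured is the change of the kind of energy, not the error of the harmonic treatment.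

The rule, applied to this pair, misses by 0.8 kcal/mol, within the 0.8 kcal/mol allowed; the pentafluorophenyl member stays the lower member, in electronic energy and in free energy.

How often such an estimate holds was counted on some computed cases of the class; for further cases it may hold less often.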